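`CO[B:5](OC)[CH2:1][C:9]#[C:8]c1ccco1.[CH2:2]=[O:4]`

You have to make C8-C2 and B5-O4 and break C1-B5 to get across this reaction: `CO[B:5](OC)[CH2:1][C:9]#[C:8]c1ccco1.[CH2:2]=[O:4]>>CO[B:5](OC)[O:4][CH2:2][C:8](c1ccco1)=[C:9]=[CH2:1]`. The step drawn here, read from left to right, is a propargylboration of an aldehyde, in which the far end of the triple bond takes the carbonyl carbon over a ring of six.

What do you have on the left? One molecule is `CO[B:5]([CH2:1][C:9]#[C:8]c1ccco1)OC`, a dimethyl boronate ester: B5 carries two methoxy groups and the methylene carbon C1. C1 is bonded to C9, and C9 is joined by a triple bond to C8. What sits on C8? A furan ring, attached through the ring carbon next to the ring oxygen, and C8 carries no hydrogen. C9 has no substituent of its own, only its bonds to C1 and C8. The other molecule is `[CH2:2]=[O:4]`, formaldehyde, with C2 doubly bonded to O4 and two hydrogens on C2.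

And on the right? You find a single molecule, `[CH2:1]=[C:9]=[C:8]([CH2:2][O:4][B:5](OC)OC)c1ccco1`, a borate ester: B5 has three oxygens around it, the two methoxy oxygens and O4. O4 is bonded to C2, a methylene carbon that is bonded in turn to C8. C8 carries the furan ring and is doubly bonded to C9, and C9 is doubly bonded to C1. You are looking at an allene, with C1 as its methylene end.

Where does the boron go? B5 passes from C1 to O4. Which bonds change their order? O4-C2 drops to a single bond, and C9-C1 rises to a double bond. C8-C9 is triple on the left and double on the right.

One set of geometries, optimised at B3LYP-D3(BJ)/def2-SVP, serves both levels; by reaction energy is meant the difference between the separate, relaxed molecules of the two sides; the comparison is of electronic energies in the gas phase. From B3LYP-D3(BJ)/def2-SVP to ωB97M-V/def2-TZVP this step's reaction energy goes from -51.4 kcal/mol to -48.5 kcal/mol: a shift of +2.9 kcal/mol. Over 34 counted steps of this class, the median shift is +3.8 kcal/mol and eight of ten fall between +2.9 kcal/mol and +4.7 kcal/mol; this step is among those counted and lies at the lower end of that span. Given a further step of the class, the reaction energy at ωB97M-V/def2-TZVP is estimated as the one at B3LYP-D3(BJ)/def2-SVP plus 3.8 kcal/mol, usually to within 0.9 kcal/mol (how far that span reaches from its median); what the margin covers is the shift's spread among the counted steps, not the error of either level. Worked on this step, -51.4 kcal/mol plus 3.8 kcal/mol makes -47.6 kcal/mol; the calculation at ωB97M-V/def2-TZVP has -48.5 kcal/mol, a gap of 0.9 kcal/mol, inside the margin.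

How often such an estimate holds was counted on some computed cases of the class; for further cases it may hold less often.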